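Bonds to make and break, read off `O(C)c1ccc(cc1)/C=C1/c2nc(O)c(c(-c3ccc(OC)cc3)c2C[N:8](C1)C)C#N.[Cl:5][CH2:3]C(NC)=O>>CNC(=O)[CH2:3][N@+:8]1(C)C/C(=C\c2ccc(OC)cc2)c2nc(O)c(C#N)c(-c3ccc(OC)cc3)c2C1.[Cl-:5]`: N8-C3 forms and C3-Cl5 breaks. What happens here is an SN2 attack on an alkyl halide by a tertiary amine.

Now what sits around the reacting atoms. N8 is the ring nitrogen of the substrate, and it carries a methyl group and two ring methylene carbons. One of those methylene carbons is bonded to a carbon of the double bond outside the ring, and the other to the aromatic ring that holds the hydroxyl, cyano and methoxyphenyl groups. C3 in the chloroacetamide is a methylene carbon, bonded to Cl5 and to the amide carbonyl carbon. In the product N8 bears four carbons and a formal positive charge, with a defined configuration drawn at that atom, and Cl5 is a chloride anion. The aromatic ring nitrogen and the amide nitrogen keep their bonds.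

Open questions for me: how long are N8-C3 and C3-Cl5 at the saddle point, which partner gives electrons, and how high is the barrier?

For comparison, the calculation yields C3-Cl5 at 1.79 Å at the reactant end and N8-C3 measuring 1.51 Å at the path's end. The saddle point shows 2.00 Å for N8-C3 and 2.33 Å for C3-Cl5 at the saddle point.

For these notes, charges and Wiberg bond orders come from GFN2-xTB. What bond orders go with those lengths? The optimised structure shows a bond order of 0.38 for N8-C3 in the transition structure beside a bond order of 0.48 for C3-Cl5.

Which partner gives electrons? The substrate has given up charge at the transition state, and the chloroacetamide has taken up charge at the transition state.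

Now the height of the step. OrbMol v2 (a neural network potential) produced both energies and geometries. Here counting starts at the separated molecules, with gas-phase free energy (298 K, 1 atm, Grimme's treatment of low modes), unless noted. For this step the calculation yields a barrier that comes to 35.3 kcal/mol. The path began from a single starting conformer. The potential imitates ωB97M-V with def2-TZVPD.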